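`CO[C:1](=[S:9])[O:3][c:2]1ccc(-c2ccccc2)cc1`

Which bonds have to be made and which broken? Two are at stake, C2-S9 and C2-O3, and you can find both in the reaction as drawn: `CO[C:1](=[S:9])[O:3][c:2]1ccc(-c2ccccc2)cc1>>CO[C:1]([S:9][c:2]1ccc(-c2ccccc2)cc1)=[O:3]`. As drawn, from left to right, this step is a 1,3 shift of an aryl group from oxygen to sulfur in O-aryl thiono compounds.

Start on the left. What do you have there? The central carbon C1 carries a methoxy group, a double bond to the sulfur S9 and a single bond to O3. S9 has C1 as its sole partner. O3 is the bridge: it joins C1 to C2, a carbon of a benzene ring. That ring bears a phenyl group at the position para to C2, and you can read the aryl group as a biphenyl unit attached through C2.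

Now look at the right. What is the molecule there? It is an isomer of the one on the left, with a carbonyl group at C1. O3 is now a carbonyl oxygen with C1 as its sole partner, and S9 is the bridge between C1 and the ring.

Which changes does that take? C2-S9 is the new bond. C2-O3 is lost. O3-C1 rises to a double bond, and C1-S9 drops to a single bond.

What sits at the reacting atoms? C2 has two ring carbons as neighbours and carries no hydrogen. C1 has the methoxy oxygen as its third partner. Neither molecule carries a formal charge.

The geometries come from B3LYP-D3(BJ)/def2-SVP and stay the same at both levels; the energies are electronic, in the gas phase; a reaction energy is the difference between the reactant and the product, each at its lowest located minimum. This step's reaction energy reads -13.6 kcal/mol at M06-2X/def2-TZVP and -14.8 kcal/mol at ωB97M-V/def2-TZVP, a shift of -1.2 kcal/mol. Over 253 counted steps of this class, the same change of level shifts the reaction energy by -1.2 kcal/mol in the median, by -1.5 kcal/mol to -1.1 kcal/mol in eight of ten; this step is among those counted and lies inside that span. With a further step of this class in hand, its reaction energy at M06-2X/def2-TZVP less 1.2 kcal/mol stands for the one at ωB97M-V/def2-TZVP; 0.3 kcal/mol is the margin, that span's farthest reach from its median; that margin is on the change of level alone. Worked on this step, -13.6 kcal/mol less 1.2 kcal/mol makes -14.8 kcal/mol: the value at ωB97M-V/def2-TZVP, to the tenth; without the median shift the two values lie 1.2 kcal/mol apart.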